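In `CC(C)(C)[C:10]1=[CH:8][C@:2]2(C(F)(F)F)[C:4](=O)[O:7][C@H:3]1[CH:6]=[CH:11]2>>O=[C:4]=[O:7].CC(C)(C)[c:10]1[cH:3][cH:6][cH:11][c:2](C(F)(F)F)[cH:8]1`, the trifluoromethyl group sits directly on C2, and C2 also carries the carbonyl carbon C4. The tert-butyl group sits on C10, which is bonded to C3 and reaches C2 through the ring hydrogen-bearing carbon C8. C3 carries one hydrogen and the ester oxygen O7. The reactant is a single molecule in which C2 and C3 are tied to each other by three chains: the ester unit of C4 and O7, the double bond C8-C10, and the double bond C11-C6. The ester chain is the one that leaves. C2-C4 breaks and C3-O7 breaks in the same step, and C4 departs with both of its oxygens as carbon dioxide, a small molecule in which O7-C4 rises to a double bond. The six carbons left behind, C2, C8, C10, C3, C6 and C11, make up a new benzene ring. In that ring C2-C8, C2-C11, C3-C10 and C6-C3 gain double-bond character, and C8-C10 and C11-C6, drawn double in the reactant, become ring bonds of the benzene. C3 is now a ring carbon bearing hydrogen, and C2 a ring carbon bearing the trifluoromethyl group.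

Of this reaction's class 30 reactions are computed by us and summarised on a card (the numbers of one class's reactions, counted together); each is, as drawn, a retro-Diels-Alder loss of carbon dioxide from the bicyclic adduct of a 2-pyrone and an alkyne; without exception they start from the adduct of a 2-pyrone with one group at position 3, and a terminal alkyne; in all they have 16 to 22 non-hydrogen atoms. Measured from the minimum at the reactant end of the path, every barrier here is an electronic energy at ωB97M-V/def2-TZVP//B3LYP-D3(BJ)/def2-SVP in the gas phase. 18.9 kcal/mol is the card's median barrier, and 17.3 kcal/mol to 20.0 kcal/mol holds eight of ten of its barriers. As an estimate for a member left out, the median of the others has a mean absolute error of 0.7 kcal/mol; for 97% of the members it lies within two kcal/mol. The card's estimate for this reaction, made without it, comes to 18.8 kcal/mol. This reaction's barrier from the calculation itself is 20.4 kcal/mol. The range of eight in ten of the card's barriers has this one over its upper end. Estimate and calculation lie 1.6 kcal/mol apart, the estimate too low; on the mean the card errs by 0.7 kcal/mol, so this miss is the larger. At the saddle point, in eight of ten of the card's reactions C2-C4 measures between 1.76 Å and 1.84 Å; the card's estimate is 1.79 Å, the calculated length 1.79 Å; in eight of ten of the card's reactions C3-O7 measures between 1.86 Å and 1.92 Å; the card's estimate is 1.90 Å, the calculated length 1.92 Å.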